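Start with what sits on the reacting atoms in the drawing: `CC/[N:6]=[C:1](\C)[N:4](C)[C:7](=O)C(C)C>>CC[N:6](/[C:1](C)=[N:4]/C)[C:7](=O)C(C)C`. The step drawn here, read from left to right, is a 1,3-shift of an acyl group between the two nitrogens of an amidine. The reactant, `CC/[N:6]=[C:1](\C)[N:4](C)[C:7](=O)C(C)C`, has the amidine carbon, C1, bearing a methyl group and the two nitrogens. N6 is joined to C1 by the double bond and carries an ethyl group. N4 is joined to C1 by a single bond and carries a methyl group and the acyl group. That acyl group is isobutyryl: its carbonyl carbon, C7, bears the oxygen and an isopropyl group and is joined to N4. N4 therefore has three single bonds to carbon, while N6 has two neighbours, C1 and the ethyl carbon. Neither nitrogen bears a hydrogen, and the molecule holds no ring. C7 and N6 are linked through N4 and C1.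

The two drawn molecules hold the same atoms, nine carbons, two nitrogens and one oxygen among them, so the step changes connections alone. C7-N6 forms and C7-N4 breaks, which moves the acyl group from one nitrogen to the other. N4-C1 rises to a double bond, and C1-N6 drops to a single bond. The methyl group on C1, the ethyl group on N6, the methyl group on N4 and the isopropyl group on C7 all stay on the atoms that carry them in the reactant, and the carbonyl oxygen stays on C7.

The product, `CC[N:6]([C:7](=O)C(C)C)/[C:1](C)=[N:4]/C`, is new in two places: N6 now bears the acyl group beside its ethyl group and C1, and N4 now bears its methyl group and a double bond to C1.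

Counted from the reactant at its lowest located minimum; in this class one molecule passes through the saddle point; all at B3LYP-D3(BJ)/def2-SVP, geometries and harmonic frequencies too, as an ideal gas at 298.15 K and 1 atm. A Gibbs free energy of activation adds to the electronic barrier the changes in zero-point energy, thermal enthalpy and, times minus the temperature, entropy. In electronic energy 27.7 kcal/mol, in free energy 26.4 kcal/mol: this reaction's correction comes to -1.3 kcal/mol. Four in five of 59 counted reactions of the class show a correction from -2.1 kcal/mol to -0.5 kcal/mol, median -1.3 kcal/mol; here it lies inside that range. For a further reaction of the class: its electronic barrier less 1.3 kcal/mol, margin 0.8 kcal/mol: enough in at least four of five counted reactions. 27.7 kcal/mol less 1.3 kcal/mol leaves 26.4 kcal/mol; computed: 26.4 kcal/mol; the gap, 0.0 kcal/mol, lies inside the margin.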